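`Cl[C:2]1=[CH:9]C[CH:1]=[CH:7]1.FC(F)[CH:3]=[O:5]`

How does exchanging the difluoromethyl group on C3 for a 2-chlorophenyl group alter the barrier and the transition state of this addition of an aldehyde to a chlorinated ring?

The reaction of the difluoromethyl member is drawn as `Cl[C:2]1=[CH:9]C[CH:1]=[CH:7]1.FC(F)[CH:3]=[O:5]>>FC(F)[C@@H:3]1[C@@H:1]2C[C@@H:9]([C:2](Cl)=[CH:7]2)[O:5]1`. In the ring `Cl[C:2]1=[CH:9]C[CH:1]=[CH:7]1`, chlorine sits on C2, and C2 stands next to C9. The aldehyde partner is `[O:5]=[CH:3]C(F)F` in one member and `[O:5]=[CH:3]c1ccccc1Cl` in the other, and the group that varies sits directly on C3, an atom that gains a bond. The chlorine on C2 and everything else in the ring stay the same in the two members. Two bonds form, C1-C3 and C9-O5. In the products, `FC(F)[C@H:3]1[O:5][C@H:9]2C[C@@H:1]1[CH:7]=[C:2]2Cl` and `Cl[C:2]1=[CH:7][C@H:1]2C[C@@H:9]1[O:5][C@@H:3]2c1ccccc1Cl`, C3-O5 drops to a single bond, C1-C7 drops to a single bond, C2-C9 drops to a single bond, and C7-C2 rises to a double bond.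

Three questions are open. Does the group on C3 alter the barrier? Which new bond differs between the two transition states, the one at C3 or the one at O5? Where does each step end?

For all that follows, unless the sentence names something else, read every energy as electronic energy at ωB97M-V/def2-TZVP on geometries from B3LYP-D3(BJ)/def2-SVP in the gas phase and every barrier as measured from the separated molecules. With the group on C3 exchanged, from the difluoromethyl member to the 2-chlorophenyl member the barrier in electronic energy above the separated molecules at ωB97M-V/def2-TZVP//B3LYP-D3(BJ)/def2-SVP in the gas phase goes up by 3.8 kcal/mol, from 16.3 kcal/mol to 20.1 kcal/mol.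

Turning to the transition states, by bond order is meant the Wiberg bond order in the IAO basis, by charge the IAO charge, at B3LYP-D3(BJ)/def2-SVP. The reacting atoms form a ring of six atoms in each member, and the calculation has the exo arrangement for both. Along the path, the transition state is central in both members.

The group stands on C3. The bond to look at now is C1-C3, the one that C3 forms. At this end of the ring, the two members are about the same in the share of its change in bond order that C1-C3 has made, the charge on C1, the charge on C3 and the charge on O5, all at the transition state.

That leaves C9-O5, the bond that the oxygen of the aldehyde forms. How far has it come? In the calculation, the share of its change in bond order that C9-O5 has made at the transition state of the difluoromethyl member, 32%, is smaller than that at the transition state of the 2-chlorophenyl member, 45%. For the two new bonds within one member, at the transition state of the difluoromethyl member, C9-O5 is less advanced than C1-C3. The carbon end of C9-O5 appears as C9 with a charge of -0.01 e at the transition state of the difluoromethyl member and as C9 with a charge of 0.01 e at the transition state of the 2-chlorophenyl member.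

Now the end of the step, where the ring has closed. Comparing the two sides of the reaction, the reaction energy in electronic energy between the separate, relaxed molecules of the two sides at ωB97M-V/def2-TZVP//B3LYP-D3(BJ)/def2-SVP in the gas phase for the 2-chlorophenyl member, -12.1 kcal/mol, is higher than that for the difluoromethyl member, -18.2 kcal/mol. Beside the barriers already given stands a second pair: the barrier in electronic energy above the separated molecules at B3LYP-D3(BJ)/def2-SVP in the gas phase for the 2-chlorophenyl member, 16.9 kcal/mol, is higher than that for the difluoromethyl member, 10.9 kcal/mol.

Does the share of change in C9-O5 go along with the barrier in this pair?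

In this pair the lower barrier in electronic energy above the separated molecules at ωB97M-V/def2-TZVP//B3LYP-D3(BJ)/def2-SVP in the gas phase goes with the smaller share of its change in bond order that C9-O5 has made at the transition state.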